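Student: This three-membered nitrogen ring gives off a hydrogen molecule; what changes at its atoms, and how far does the barrier depend on the kind of calculation?

Tutor: Start from the groups on the reacting atoms, as drawn in `O=C[C@H]1[N:2]([CH3:3])[CH2:4]1>>O=C[C@H]1[N+:2]([CH2-:3])=[CH:4]1.[H][H]`. The class of this step gathers steps that start from one molecule, drawn from two public data sets and recomputed alike, in each of which, as here, a hydrogen-hydrogen bond forms, two carbon-hydrogen bonds break and a carbon-nitrogen single bond becomes a double bond. The sorting looks at the changing bonds and at which of them share an atom, at nothing beyond in the molecule; the members hold up to 7 non-hydrogen atoms.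

The reactant, `[CH3:3][N:2]1[CH2:4][C@H]1C=O`, is a three-membered ring of N2, C4 and one unlabelled carbon. Outside the ring, N2 carries the methyl carbon C3, and H3 is one of the three hydrogens on C3. C4 is the methylene carbon of the ring, and H4 is one of its two hydrogens. The unlabelled ring carbon is bonded to both N2 and C4; it is a stereocentre and bears one hydrogen and the formyl group. The two departing hydrogens sit on different carbons, with N2 between those carbons. C3-H3 breaks, C4-H4 breaks, and H3-H4 forms, giving `[H][H]`. New in the other product, `[CH2-:3][N+:2]1=[CH:4][C@H]1C=O`, is a double bond between N2 and C4 in the ring: N2 bears a formal positive charge, C3 bears a formal negative charge and two hydrogens, and C4 bears one hydrogen.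

Both barriers are electronic energies in the gas phase, counted from the minimum at the reactant end of the path, on geometries from B3LYP-D3(BJ)/def2-SVP. Between B3LYP-D3(BJ)/def2-SVP and ωB97M-V/def2-TZVP this step's barrier moves by +8.0 kcal/mol: from 82.0 kcal/mol to 90.0 kcal/mol. Its class, 49 steps computed alike, has a median of +8.4 kcal/mol for that change, with eight of ten from +6.3 kcal/mol to +10.4 kcal/mol: this step lies inside that span. For a next step computed alike expect the barrier at ωB97M-V/def2-TZVP within 2.1 kcal/mol of its barrier at B3LYP-D3(BJ)/def2-SVP plus the class's median: eight of ten or more of the counted steps lay inside. Left as it stands, this step's 82.0 kcal/mol at B3LYP-D3(BJ)/def2-SVP lies 8.0 kcal/mol from its barrier at ωB97M-V/def2-TZVP; the sum with the median, 90.4 kcal/mol, is 0.4 kcal/mol off, within the allowance. This step is itself among the 49 steps counted.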